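`CC(C)/[CH:5]=[S+:9]/[O-:1].c1coc([CH:7]=[CH2:4])c1>>CC(C)[C@@H:5]1[S:9][O:1][C@H:7](c2ccco2)[CH2:4]1`

`CC(C)/[CH:5]=[S+:9]/[O-:1].Clc1cccc([CH:7]=[CH2:4])c1>>CC(C)[C@H:5]1[S:9][O:1][C@@H:7](c2cccc(Cl)c2)[CH2:4]1`

The two reactions drawn here belong to one class: read from left to right, each is a 1,3-dipolar cycloaddition of a sulfine (a thiocarbonyl oxide) to an alkene.

The single change between the two structures is the group on C7: the 2-furyl member has a furan ring there, joined through the ring carbon next to the ring oxygen, and the 3-chlorophenyl member has a benzene ring with chlorine meta to the bond to C7. The rest of the drawing is the same in both, except that the products are drawn with mirror-image configurations at C5 and C7; the hand is arbitrary, as each reaction gives both enantiomers. The sulfine is one molecule for both reactions: C5 carries one hydrogen and an isopropyl group and is double-bonded to S9, which has a formal positive charge, and S9 is bonded to O1, which has a formal negative charge. The alkene partner is a vinyl unit, with C4 as its methylene end and C7 as the carbon bearing the ring. Two bonds form in each reaction, C5-C4 and O1-C7. No bond breaks as drawn. C5-S9 drops to a single bond, and C4-C7 drops to a single bond. The varied group stands directly on C7, an atom that gains one of the new bonds. Each product is a saturated five-membered ring running C5, C4, C7, O1, S9, with sulfur and oxygen bonded to each other and no formal charges left. The isopropyl group stands on C5, and the furan or chlorophenyl ring on C7.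

Gaps of 1.0 kcal/mol or less are left uncalled; the numbers compared are electronic energies at B3LYP-D3(BJ)/def2-SVP; both media are asked on one set of geometries, optimised in the gas phase; the zero of both barriers is the separated molecules.

In the gas phase one finds a barrier of 3.0 kcal/mol for the 2-furyl member and of 3.5 kcal/mol for the 3-chlorophenyl member; with 0.5 kcal/mol between the two, the barriers are too close to call.

For the 2-furyl member the barrier in a conductor-like polarizable continuum model of toluene is 2.9 kcal/mol, for the 3-chlorophenyl member it is 4.1 kcal/mol: the 2-furyl member has the lower one, by 1.2 kcal/mol.

Set against the gas phase, the conductor-like model of toluene moves the 2-furyl member's barrier by -0.1 kcal/mol and the 3-chlorophenyl member's by +0.6 kcal/mol; the gap between the two, counted as the 3-chlorophenyl member's barrier less the 2-furyl member's, changes from +0.5 kcal/mol to +1.2 kcal/mol, by 0.7 kcal/mol.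

Taking the counted pairs of the class together, 436 pairs of 356 reactions, the median size of a barrier's move is 1.2 kcal/mol, that of a gap's move 0.3 kcal/mol; 0.6 kcal/mol or less holds for eight of ten gaps; among the 297 pairs with a called gap in the gas phase the order is the same in the conductor-like model of toluene for 272, the other way round for none and too close to call for 25; this pair is among those counted.

For a further pair of this class, take the gap in the gas phase as the estimate of the gap in the conductor-like model of toluene, usually to within 0.6 kcal/mol; a single barrier is another matter: its median move, 1.2 kcal/mol, is at least twice the gap's, 0.3 kcal/mol; these numbers are on the change of medium alone, not on how true the continuum model is.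

Here the gap moves by 0.7 kcal/mol and so lies beyond the 0.6 kcal/mol that eight of ten keep; and an order that cannot be called in the gas phase is called in the conductor-like model of toluene: the lower barrier is the 2-furyl member's.

How often such an estimate holds was counted on some computed cases of the class; for further cases it may hold less often.

A basis as small as def2-SVP describes oxidised sulfur poorly. B3LYP-D3(BJ)/def2-SVP puts the gas-phase barriers too low: on the same geometries ωB97M-V/def2-TZVP gives 13.9 kcal/mol for the 2-furyl member and 15.3 kcal/mol for the 3-chlorophenyl member.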